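`CN(C)C(=O)[C:8]([CH2:5][CH2:9][CH:3]=[CH2:6])=[CH2:2]`

In `C=CCCC(=C)C(=O)N(C)C` a dimethylamide group sits on C8, the inner carbon of the C8-C2 double bond, and a chain of two methylene groups, C5 and C9, joins C8 to the vinyl group made of C3 and C6. The four carbons C2, C5, C6 and C9 carry only hydrogen. In the step, written `CN(C)C(=O)[C:8]([CH2:5][CH2:9][CH:3]=[CH2:6])=[CH2:2]>>CN(C)C(=O)[C:8](=[CH2:5])[CH2:2][CH2:6][CH:3]=[CH2:9]`, C6-C2 forms and C9-C5 breaks. C3-C9 and C5-C8 each rise to a double bond, while C6-C3 and C8-C2 each drop to a single bond. The six reacting atoms form a ring at the transition state, here in the boat shape. The product has the same connectivity as the reactant, with the amide again on C8.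

From this identity the forecaster expected the two sides to lie at equal energy. For the barrier, the forecaster reasoned from the chair path of the unsubstituted parent diene as a reference. It reasoned that the carbonyl on C8 could conjugate with the developing allyl system and should take something off that reference. The unsubstituted ends were expected to add no penalty and no help. The forecaster held that the boat stacks the two allyl fragments eclipsed and should therefore cost an extra amount over the chair.

A convention for the energies is needed at this point: the level is ωB97M-V/def2-TZVP//B3LYP-D3(BJ)/def2-SVP in the gas phase and the energies are given in electronic energy, unless something else is named; a barrier is counted from the reactant at its lowest located minimum. On the balance of the two sides, the blind forecast of 0.0 kcal/mol for the reaction energy in electronic energy between the separate, relaxed molecules of the two sides at ωB97M-V/def2-TZVP//B3LYP-D3(BJ)/def2-SVP in the gas phase came out exactly right, which counts as a hit. For the climb the calculation gives a barrier of 43.6 kcal/mol in electronic energy above the reactant at its lowest located minimum at ωB97M-V/def2-TZVP//B3LYP-D3(BJ)/def2-SVP in the gas phase. On this height, the blind forecast of 38.0 kcal/mol for the barrier in electronic energy above the reactant at its lowest located minimum at ωB97M-V/def2-TZVP//B3LYP-D3(BJ)/def2-SVP in the gas phase came out 5.6 kcal/mol too low.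

The same saddle point can be quoted in other kinds of energy. With the vibrational ground level included, going from electronic energy to electronic energy with zero-point energy lowers the barrier by 1.1 kcal/mol. The enthalpy of activation is the difference in heat content between the transition state and the reactant, that is, the electronic energy with zero-point and thermal terms added on both sides. For this kind, going from electronic energy to enthalpy lowers the barrier by 1.7 kcal/mol. Next comes the free energy, where going from electronic energy to free energy (harmonic, 1 atm) moves the barrier by 0.9 kcal/mol, which counts as about the same. With the other treatment of the low modes, going from electronic energy to free energy (low modes after Grimme, 1 atm) moves the barrier by 0.0 kcal/mol, which counts as about the same. At the other standard state the calculation gives a barrier of 44.5 kcal/mol in free energy (harmonic, 1 M) above the reactant at its lowest located minimum at ωB97M-V/def2-TZVP//B3LYP-D3(BJ)/def2-SVP in the gas phase.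

The starting point of the count can also be changed. Counted from the end of the path itself, the calculation gives a barrier of 41.6 kcal/mol in electronic energy above the minimum at the reactant end of the path at ωB97M-V/def2-TZVP//B3LYP-D3(BJ)/def2-SVP in the gas phase.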